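The bonds to be made and broken are read off the labelled reaction `CO/[C:8]([CH:4]=[CH2:2])=[CH:7]\CCC/[CH:1]=[CH:6]/C(F)(F)F>>CO[C:8]1=[CH:4][CH2:2][C@H:6](C(F)(F)F)[C@H:1]2CCC[C@H:7]12`. As drawn, from left to right, this step is an intramolecular Diels-Alder reaction. Two bonds form, C2-C6 and C7-C1, each a new carbon-carbon single bond. Three double bonds of the reactant are given up in the same step: C2-C4 drops to a single bond, C8-C7 drops to a single bond, and C6-C1 drops to a single bond. C4-C8, a single bond in the reactant, rises to a double bond. The reactant is an open chain. Its diene runs over C2, C4, C8 and C7, with C2 as a methylene end and a methoxy group on the inner carbon C8. Its other carbon-carbon double bond joins C1 and C6, and C6 carries a trifluoromethyl group and one hydrogen. A tether of three methylene groups links C7 to C1, and C7 and C1 each carry one hydrogen as well. The product is a bicyclic molecule, a six-membered ring fused to a five-membered ring, and all its ring atoms are carbon. C8, C4, C2, C6, C1 and C7 make up the ring with the double bond, and C7-C1 is the bond shared by the two rings. In the product, the methoxy group stands on that double bond at C8, C2 is a methylene group, and C6, C1 and C7 are stereocentres, each bearing one hydrogen. The geometries come from B3LYP-D3(BJ)/def2-SVP and stay the same at both levels; the comparison is of electronic energies in the gas phase; a reaction energy is the difference between the reactant and the product, each at its lowest located minimum. This step's reaction energy reads -38.8 kcal/mol at M06-2X/def2-TZVP and -42.0 kcal/mol at ωB97M-V/def2-TZVP: the reaction energy shifts by -3.2 kcal/mol. Within the class, over 360 counted steps, the median shift is -3.2 kcal/mol, with eight of ten between -4.0 kcal/mol and -2.5 kcal/mol; this step is among those counted and lies inside that span. Given a further step of the class, the estimate of the reaction energy at ωB97M-V/def2-TZVP is the value at M06-2X/def2-TZVP less 3.2 kcal/mol, give or take 0.8 kcal/mol, as far as that span reaches from the median; that margin is on the change of level alone. Worked on this step, -38.8 kcal/mol less 3.2 kcal/mol makes -42.0 kcal/mol: the value at ωB97M-V/def2-TZVP, to the tenth.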